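What is the barrier of the step `CCC(=O)c1cc(C)[c:6]([N:9]=[N+:7]=[N-:1])[n:3]c1>>CCC(=O)c1cc(C)[c:6]2[n:3](c1)[n:1][n:7][n:9]2` at each level of theory, and how far does that number differ from level to level?

One bond has to be made, N3-N1, which joins the end nitrogen N1 of the azide group on C6 to the ring nitrogen N3, and the drawing shows no bond that has to break. The azide group is attached to C6 through N9, with N7 in the middle of the chain, and C6 is bonded to N3 in the six-membered ring. The product holds a five-membered ring of four nitrogens and one carbon, fused to the six-membered ring, and the methyl and propanoyl groups stay in their places on that six-membered ring. As drawn, from left to right, this step is an azide-tetrazole ring closure.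

The saddle point and the minima on both sides were optimised at B3LYP-D3(BJ)/def2-SVP, and every other level below is a single point on those structures. How high does the saddle point stand above the reactant? Does the product lie above or below the reactant? How far do these two numbers differ from level to level?

Here the level is B3LYP-D3(BJ)/def2-SVP in the gas phase, energies are told in electronic energy and a barrier is measured from the reactant at its lowest located minimum, save where something else is named. For the climb to the saddle point, the calculation gives a barrier of 19.9 kcal/mol at B3LYP-D3(BJ)/def2-SVP in the gas phase, in electronic energy, above the reactant at its lowest located minimum. The step as a whole carries a 1.2 kcal/mol reaction energy at B3LYP-D3(BJ)/def2-SVP in the gas phase, in electronic energy, between the reactant and the product, each at its lowest located minimum.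

The first single point is B3LYP-D3(BJ)/6-31G(d). It yields a barrier of 17.3 kcal/mol at B3LYP-D3(BJ)/6-31G(d)//B3LYP-D3(BJ)/def2-SVP in the gas phase, in electronic energy, above the reactant at its lowest located minimum. Next to it stands a -2.1 kcal/mol reaction energy at B3LYP-D3(BJ)/6-31G(d)//B3LYP-D3(BJ)/def2-SVP in the gas phase, in electronic energy, between the reactant and the product, each at its lowest located minimum. Set against B3LYP-D3(BJ)/def2-SVP, B3LYP-D3(BJ)/6-31G(d)//B3LYP-D3(BJ)/def2-SVP lowers the barrier, counted from the reactant at its lowest located minimum, by 2.6 kcal/mol; both barriers are in electronic energy in the gas phase.

The next two levels are M06-2X/6-311+G(d,p) and M06-2X/def2-TZVP, taken in that order. The first of them yields a barrier of 22.1 kcal/mol at M06-2X/6-311+G(d,p)//B3LYP-D3(BJ)/def2-SVP in the gas phase, in electronic energy, above the reactant at its lowest located minimum. With it comes a -2.6 kcal/mol reaction energy at M06-2X/6-311+G(d,p)//B3LYP-D3(BJ)/def2-SVP in the gas phase, in electronic energy, between the reactant and the product, each at its lowest located minimum. Set against B3LYP-D3(BJ)/def2-SVP, M06-2X/6-311+G(d,p)//B3LYP-D3(BJ)/def2-SVP raises the barrier, counted from the reactant at its lowest located minimum, by 2.2 kcal/mol; both barriers are in electronic energy in the gas phase. The second yields a barrier of 23.1 kcal/mol at M06-2X/def2-TZVP//B3LYP-D3(BJ)/def2-SVP in the gas phase, in electronic energy, above the reactant at its lowest located minimum. With it comes a -2.3 kcal/mol reaction energy at M06-2X/def2-TZVP//B3LYP-D3(BJ)/def2-SVP in the gas phase, in electronic energy, between the reactant and the product, each at its lowest located minimum. Set against B3LYP-D3(BJ)/def2-SVP, M06-2X/def2-TZVP//B3LYP-D3(BJ)/def2-SVP raises the barrier, counted from the reactant at its lowest located minimum, by 3.2 kcal/mol; both barriers are in electronic energy in the gas phase.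

The next single point yields a barrier of 20.5 kcal/mol at ωB97X-D/6-311+G(d,p)//B3LYP-D3(BJ)/def2-SVP in the gas phase, in electronic energy, above the reactant at its lowest located minimum. Next to it stands a -3.5 kcal/mol reaction energy at ωB97X-D/6-311+G(d,p)//B3LYP-D3(BJ)/def2-SVP in the gas phase, in electronic energy, between the reactant and the product, each at its lowest located minimum. Set against B3LYP-D3(BJ)/def2-SVP, ωB97X-D/6-311+G(d,p)//B3LYP-D3(BJ)/def2-SVP moves the barrier, counted from the reactant at its lowest located minimum, by 0.6 kcal/mol: the two values count as about the same; both barriers are in electronic energy in the gas phase. The final single point yields a barrier of 19.7 kcal/mol at ωB97M-V/def2-TZVP//B3LYP-D3(BJ)/def2-SVP in the gas phase, in electronic energy, above the reactant at its lowest located minimum. Next to it stands a -4.8 kcal/mol reaction energy at ωB97M-V/def2-TZVP//B3LYP-D3(BJ)/def2-SVP in the gas phase, in electronic energy, between the reactant and the product, each at its lowest located minimum. Set against B3LYP-D3(BJ)/def2-SVP, ωB97M-V/def2-TZVP//B3LYP-D3(BJ)/def2-SVP moves the barrier, counted from the reactant at its lowest located minimum, by 0.2 kcal/mol: the two values count as about the same; both barriers are in electronic energy in the gas phase.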